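`C[S:7]C.CCC[CH2:3][Cl:1]`

The sulfur S7 of `CSC` carries two methyl groups and nothing else. The carbon C3 of `CCC[CH2:3][Cl:1]` is a methylene group with the chlorine Cl1 on one side and an unbranched propyl chain on the other. Both molecules are neutral as drawn. The reaction pairs them: `C[S:7]C.CCC[CH2:3][Cl:1]>>CCC[CH2:3][S+:7](C)C.[Cl-:1]`. On the right, S7 holds three carbons and a formal positive charge, and Cl1 stands alone as a chloride anion. The bond S7-C3 forms and the bond C3-Cl1 breaks.

The step drawn here, read from left to right, is a bimolecular alkylation of a sulfide by an alkyl halide to a sulfonium salt.

What height of barrier would one expect from these structures? The forecaster judged this sulfur a reasonable yet unaggressive nucleophile toward a saturated carbon. Backside approach to C3 should meet no obstruction from the unbranched chain. Chloride was thought to be a mediocre leaving group. The forecaster reasoned that the transition state would develop a charge separation that the surrounding medium could only partly offset. The forecaster concluded that these points would push the barrier up. For the far end of the step, the forecaster argued that two neutral molecules would give a pair of separated ions. It expected the medium to stabilise those ions reasonably well. It also expected the separated ions to lie above the separated neutral molecules.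

How high does the calculation put the climb? Barriers are counted from the separated molecules; unless something else is named they are given in electronic energy, in a conductor-like polarizable continuum model of acetonitrile, at ωB97M-V/def2-TZVP//B3LYP-D3(BJ)/ma-def2-SVP (with p functions on hydrogen); the geometries were optimised in that medium too. The calculation arrives at a barrier in electronic energy above the separated molecules at ωB97M-V/def2-TZVP//B3LYP-D3(BJ)/ma-def2-SVP (with p functions on hydrogen) in a conductor-like polarizable continuum model of acetonitrile that comes to 20.9 kcal/mol. The blind forecast of 27.0 kcal/mol for the barrier in electronic energy above the separated molecules at ωB97M-V/def2-TZVP//B3LYP-D3(BJ)/ma-def2-SVP (with p functions on hydrogen) in a conductor-like polarizable continuum model of acetonitrile lies 6.1 kcal/mol over the calculated value.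

Does that height depend on the kind of energy? Zero-point energy comes first, and the step has a barrier in electronic energy with zero-point energy above the separated molecules at ωB97M-V/def2-TZVP//B3LYP-D3(BJ)/ma-def2-SVP (with p functions on hydrogen) in a conductor-like polarizable continuum model of acetonitrile that comes to 20.8 kcal/mol. Enthalpy comes next with a barrier in enthalpy above the separated molecules at ωB97M-V/def2-TZVP//B3LYP-D3(BJ)/ma-def2-SVP (with p functions on hydrogen) in a conductor-like polarizable continuum model of acetonitrile that comes to 21.1 kcal/mol. The harmonic free energy brings a barrier in free energy (harmonic, 1 atm) above the separated molecules at ωB97M-V/def2-TZVP//B3LYP-D3(BJ)/ma-def2-SVP (with p functions on hydrogen) in a conductor-like polarizable continuum model of acetonitrile that comes to 30.8 kcal/mol. The soft vibrations can be handled in another way. The treatment of low modes after Grimme gives each vibration an entropy between that of a harmonic oscillator and that of a free rotor, the softer the vibration the closer to the rotor, while zero-point energy and enthalpy stay harmonic. With that treatment the calculation reaches a barrier in free energy (low modes after Grimme, 1 atm) above the separated molecules at ωB97M-V/def2-TZVP//B3LYP-D3(BJ)/ma-def2-SVP (with p functions on hydrogen) in a conductor-like polarizable continuum model of acetonitrile that comes to 32.1 kcal/mol. A switch of the standard state gives a barrier in free energy (harmonic, 1 M) above the separated molecules at ωB97M-V/def2-TZVP//B3LYP-D3(BJ)/ma-def2-SVP (with p functions on hydrogen) in a conductor-like polarizable continuum model of acetonitrile that comes to 28.9 kcal/mol and a barrier in free energy (low modes after Grimme, 1 M) above the separated molecules at ωB97M-V/def2-TZVP//B3LYP-D3(BJ)/ma-def2-SVP (with p functions on hydrogen) in a conductor-like polarizable continuum model of acetonitrile that comes to 30.2 kcal/mol.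

From where else can the climb be counted? The two partners form a complex, and that minimum at the reactant end of the path is a starting point of its own. From it the calculation has a barrier in electronic energy above the complex of the two partners at ωB97M-V/def2-TZVP//B3LYP-D3(BJ)/ma-def2-SVP (with p functions on hydrogen) in a conductor-like polarizable continuum model of acetonitrile that comes to 23.5 kcal/mol. The low-mode treatment gives a barrier in free energy (low modes after Grimme, 1 atm) above the complex of the two partners at ωB97M-V/def2-TZVP//B3LYP-D3(BJ)/ma-def2-SVP (with p functions on hydrogen) in a conductor-like polarizable continuum model of acetonitrile that comes to 24.1 kcal/mol. The distance between the two starting points can also be taken with the method used for the geometries. Counted from the complex of the two partners the barrier in electronic energy at B3LYP-D3(BJ)/ma-def2-SVP (with p functions on hydrogen) in a conductor-like polarizable continuum model of acetonitrile is 3.3 kcal/mol higher than counted from the separated molecules. The depth of the complex is no sharp number here: in a double-zeta basis close partners borrow each other's basis functions, and that lowers both the complex and the transition state by a few kcal/mol against the separated molecules.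

Where does the step lead? The step ends in a reaction energy of -1.9 kcal/mol in electronic energy between the separate, relaxed molecules of the two sides at ωB97M-V/def2-TZVP//B3LYP-D3(BJ)/ma-def2-SVP (with p functions on hydrogen) in a conductor-like polarizable continuum model of acetonitrile. The blind forecast of 4.0 kcal/mol for the reaction energy in electronic energy between the separate, relaxed molecules of the two sides at ωB97M-V/def2-TZVP//B3LYP-D3(BJ)/ma-def2-SVP (with p functions on hydrogen) in a conductor-like polarizable continuum model of acetonitrile lies 5.9 kcal/mol over the calculated value. The path closes with a reaction energy of -6.8 kcal/mol in electronic energy between the minima at the two ends of the path at ωB97M-V/def2-TZVP//B3LYP-D3(BJ)/ma-def2-SVP (with p functions on hydrogen) in a conductor-like polarizable continuum model of acetonitrile. The same two minima show a reaction energy of -10.2 kcal/mol in electronic energy between the minima at the two ends of the path at B3LYP-D3(BJ)/ma-def2-SVP (with p functions on hydrogen) in a conductor-like polarizable continuum model of acetonitrile.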